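A: The first structure is `C=C(O)/C(C)=C(/C)O`, with labels `C/[C:10]([OH:5])=[C:4](\C)[C:8](O)=[CH2:1]`. The labelled carbons C1, C8, C4 and C10 stand in a row. C1 is a methylene carbon, double-bonded to C8. C8 bears a hydroxyl group and is single-bonded to C4. C4 bears a methyl group and is double-bonded to C10, and C10 bears a methyl group and the hydroxyl oxygen O5. Beside this molecule stands `[H][H]`, labelled `[H][H]`, in which Ha is bonded to Hb.

B: A word on the labels, while all is as drawn. An atom keeps its label through the whole chain. Among like atoms of a molecule, which one carries a label on is our convention, no finding. From the first structure to the last, by the labels: C10-Ha, C1-Hb and C8-O5 are there at the end and were not at the start; Ha-Hb and C10-O5 were there at the start and are not at the end. That opens several questions. Which of these changes belongs to which step? What molecule stands between the two steps? How high does each saddle point lie?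

A: Take the first step by itself. In step 1 C10-Ha and C1-Hb form and Ha-Hb breaks. C1 and C10 are the outer carbons of the row, and in the product each is bonded to one hydrogen of the partner.

B: What does that ask of the carbon row between the two drawings?

A: Read it off them. C1-C8 drops to a single bond, C8-C4 rises to a double bond, and C10-C4 drops to a single bond. The product is `C/C(O)=C(/C)C(C)O`, with labels `C[CH:10]([OH:5])/[C:4](C)=[C:8](/O)[CH3:1]`. It is one open-chain molecule. In it C1 is a methyl carbon. C10 has four single bonds, to Ha, to a methyl group, to O5 and to C4. The one carbon-carbon double bond of this molecule stands between C8 and C4, and C8 keeps its hydroxyl group.

B: And what shape does the saddle point have?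

A: The reacting atoms form a ring of six atoms: C10, C4, C8, C1, Hb and Ha. The optimised structure has C10-Ha at 1.65 Å and C1-Hb at 1.59 Å and Ha-Hb at 0.93 Å at the saddle point of step 1.

B: What are the bond orders there?

A: On the terms: the bond orders are of Wiberg's kind, in the IAO basis and the charges are IAO charges, at B3LYP-D3(BJ)/def2-SVP on the data set's geometries. Around the hydrogens the analysis gives C10-Ha with a bond order of 0.32 at the saddle point of step 1, C1-Hb with a bond order of 0.37 and Ha-Hb with a bond order of 0.55. In the carbon row it gives C1-C8 with a bond order of 1.38, C8-C4 with a bond order of 1.37 and C10-C4 with a bond order of 1.35.

B: Now the energies. What kind are they, and whose?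

A: Both questions have a plain answer. A barrier counts from the side before its step, each molecule optimised on its own, and stands, like every energy here, at B3LYP-D3/TZVP in the gas phase; all are electronic energies, without zero-point or thermal corrections. A trained classifier tied each saddle point to its reaction in the RGD1 data set, which reports no path followed from any of them at a DFT level; the energies, at B3LYP-D3/TZVP, are the set's own; bond orders and charges are ours, at B3LYP-D3(BJ)/def2-SVP on its geometries. The climb comes out as a barrier of 30.7 kcal/mol for step 1. For the way back there is a reverse barrier of 61.3 kcal/mol for step 1. Between the two sides stands a reaction energy of -30.5 kcal/mol for step 1.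

B: On to the second step. What does its reactant offer, as drawn?

A: O5 is bonded to C10, C10 is single-bonded to C4, and C4 is double-bonded to C8. In step 2 C8-O5 forms and C10-O5 breaks. In the reactant of this step the hydroxyl oxygen O5 is bonded to C10; in the product it is bonded to C8.

B: And the two carbon-carbon bonds beside it?

A: C8-C4 drops to a single bond and C10-C4 rises to a double bond. The product is `C/C=C(\C)C(C)(O)O`, with labels `C/[CH:10]=[C:4](\C)[C:8](O)([OH:5])[CH3:1]`. Here C8 bears two hydroxyl groups, one of them with O5, and the methyl carbon C1. C10 bears Ha and a methyl group and is double-bonded to C4. This molecule too is an open chain.

B: Which atoms make up the ring at this saddle point?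

A: The reacting atoms form a ring of four atoms: C8, C4, C10 and O5. The computed geometry has C8-O5 at 2.31 Å and C10-O5 at 2.24 Å at the saddle point of step 2. For the oxygen's two bonds the analysis finds C8-O5 with a bond order of 0.28 and C10-O5 with a bond order of 0.33. The carbon pair shows C8-C4 with a bond order of 1.30 and C10-C4 with a bond order of 1.48.

B: How high is this one?

A: The calculation gives a barrier of 50.4 kcal/mol for step 2. For the way back it has a reverse barrier of 57.5 kcal/mol for step 2. Between its two sides stands a reaction energy of -7.1 kcal/mol for step 2.

B: The last side is reached. Now the chain of steps as a whole.

A: A caution comes before any number. Each step is an entry of its own in the data set; we have joined them: one entry's product is the next entry's reactant, and its energies in the two entries agree within 0.05 kcal/mol. Whether a molecule would take this road, the numbers do not say. One height to begin with: the product of step 1 lying 30.5 kcal/mol below the starting molecules.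

B: Which step stands out?

A: Judged by electronic energy, step 2 is the slowest step of this chain: its barrier, 50.4 kcal/mol, is the largest, and it is also the largest rise to any later saddle point. The highest point of this chain, the saddle point of step 1, does not belong to its slowest step: the largest barrier is step 2's.

B: Next, the last side.

A: On that, this chain ends 37.6 kcal/mol below the starting molecules.

B: Then the second saddle point, placed beside the others.

A: Step 2's barrier, 50.4 kcal/mol, is counted from the product of step 1, which lies 30.5 kcal/mol below the starting molecules: so the saddle point of step 2 lies 19.9 kcal/mol above the starting molecules.

B: That leaves the top of this road.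

A: The saddle point of step 1, 30.7 kcal/mol above the starting molecules, is the highest point of this chain.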